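A: Two groups catch the eye in `N#CC[C:1]1=[CH:5][CH2:8][S:3](=O)(=O)[CH2:7]1>>N#CC[C:1]([CH:5]=[CH2:8])=[CH2:7].O=[S:3]=O`: a sulfonyl group, S3 with its two oxygens, and a cyanomethyl arm on C1.

B: Where does each sit in the ring?

A: The ring is five-membered and runs C1, C5, C8, S3, C7, back to C1. S3 has two carbon neighbours, C7 and C8, and both are methylene carbons. The ring's double bond joins C1 and C5, so neither alkene carbon touches sulfur. C7 links S3 to C1, and C8 links S3 to C5. C1 bears the arm, while C5 bears one hydrogen.

B: Which piece leaves the ring?

A: S3 leaves with both its oxygens, as sulfur dioxide, `O=[S:3]=O`. For that, two bonds break: C8-S3 and C7-S3. Both oxygens stay on sulfur, and neither of the sulfur-oxygen bonds is among the bonds that break.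

B: And the carbon part?

A: It opens into a chain of four carbons, C7, C1, C5, C8, which is the diene `[CH2:8]=[CH:5][C:1](=[CH2:7])CC#N`. C1-C7 rises to a double bond. C8-C5 rises to a double bond. C5-C1 drops to a single bond, so the old ring double bond becomes the link between the two new alkene units.

B: Does the arm take part?

A: None of its bonds changes. The cyano group and its methylene carbon stay on C1, which is now an inner carbon of the diene.

B: One molecule goes in and two come out. How high is the saddle point on the way there?

A: Each number in a solvent rests on single points at the gas-phase geometries, in electronic energy at B3LYP-D3(BJ)/def2-SVP, and is set against the gas phase; the barrier is counted from the minimum at the reactant end of the path; up to 0.5 kcal/mol counts as about the same. The calculation finds a barrier of 19.8 kcal/mol in the gas phase.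

B: Acetonitrile raises the barrier by 1.9 kcal/mol in the conductor-like model and raises it by 2.0 kcal/mol in SMD.

A: Toluene raises the barrier by 1.1 kcal/mol in the conductor-like model and raises it by 1.1 kcal/mol in SMD.

B: Acetonitrile leaves the barrier 0.8 kcal/mol above where toluene leaves it, both in the conductor-like model.

A: By charge is meant the IAO charge. The labelled atoms are the ring atoms as drawn, S3, C1, C5, C7 and C8: at them C8-S3 and C7-S3 break, C8-C5 and C1-C7 each rise to a double bond, and C5-C1 drops to a single bond.

B: Signs aside, the labelled atoms bear 0.61 e less charge at the transition state than at the reactant end of the path.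

A: Take 100 steps computed alike whose labelled atoms bear over 0.10 e less charge, signs aside, at the transition state: acetonitrile in the conductor-like model lowers the barrier in 31 of them, leaves it about the same in 37 and raises it in 32; this step is among the 32 with the higher barrier; in SMD acetonitrile raises this step's barrier. B3LYP-D3(BJ)/def2-SVP puts this step's gas-phase barrier too low: on the same geometries ωB97M-V/def2-TZVP gives 33.9 kcal/mol.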